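In `CC(=O)c1ccc([C:4]2=[C:2](C#N)[C@H:7]3O[C@@H:1]2[CH:5]=[CH:8]3)cc1>>CC(=O)c1ccc([C:4]#[C:2]C#N)cc1.o1[cH:7][cH:8][cH:5][cH:1]1`, the bonds that have to break are C7-C2 and C1-C4, and no bond has to form between atoms that are unbonded in the reactant. As drawn, from left to right, this step is a retro-Diels-Alder loss of an alkyne from a 7-oxanorbornadiene to a furan.

The reactant is a bicycle with C1 and C7 as its two bridgeheads, each bearing one hydrogen. Three bridges join these bridgeheads. One is a single oxygen atom, bonded to both C1 and C7. The second consists of C5 and C8, two carbons joined by a double bond, each bearing one hydrogen; C5 is attached to C1 and C8 to C7. The third consists of C4 and C2, also joined by a double bond, and it holds both substituents of the molecule. C4 bears a benzene ring with an acetyl group in the para position, and C2 bears the cyano group. C4 is attached to the bridgehead C1, and C2 to the bridgehead C7. The six carbons C1, C4, C2, C7, C8 and C5 form a six-membered ring, spanned by the oxygen.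

Breaking C7-C2 and C1-C4 separates the molecule into two fragments. In the five-membered fragment, C7-C8 and C5-C1 each rise to a double bond, C8-C5 drops to a single bond, and the ring oxygen now lies in a furan. In the other fragment, C4-C2 rises to a triple bond: a new alkyne, with the acetyl-substituted benzene ring on C4 and the cyano group on C2.

Gas phase, electronic energies, barriers from the reactant at its lowest located minimum; the geometries come from B3LYP-D3(BJ)/def2-SVP. At B3LYP-D3(BJ)/def2-SVP this step's barrier is 32.8 kcal/mol, at B3LYP-D3(BJ)/def2-TZVP 31.5 kcal/mol: a move by -1.3 kcal/mol. Of its class 153 steps are computed alike: for them that move has a median of -1.6 kcal/mol, and eight of ten lie between -2.4 kcal/mol and -1.2 kcal/mol: this step lies inside that span. The barrier at B3LYP-D3(BJ)/def2-SVP with the class's median added came within 0.8 kcal/mol of the barrier at B3LYP-D3(BJ)/def2-TZVP in eight of ten or more of these steps: allow for as much on a next step of the class. For this step too the sum came within the allowance: 31.2 kcal/mol, 0.3 kcal/mol from its barrier at B3LYP-D3(BJ)/def2-TZVP. On the same geometries the more reliable ωB97M-V/def2-TZVP gives this step a barrier of 39.7 kcal/mol.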